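Student: How far can one get with this step from the structures alone, before any calculation?

Tutor: Let us begin with what the forecaster could see, and what not. It could see the structures, the bonds that change and what was asked, and it could see no number of the calculation. The drawn step is `c1(ccc(cc1)O)[C@@H]1[N:5](CCC[CH2:1][Br:9])C(CO)(CO1)CO>>C1C(CO)(CO)[N+:5]2([CH2:1]CCC2)[C@@H](c2ccc(O)cc2)O1.[Br-:9]`. In kind, the step is a ring closure in which an amine drives out bromide from its own chain.

Read the two sides patiently. On the left, N5 belongs to a ring and carries a chain of four carbons, with Br9 on the terminal carbon C1. On the right, N5 bears a positive charge and bromide stands apart as an anion. N5-C1 forms and C1-Br9 breaks. The new ring has five atoms.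

Now the reasoning. The forecaster reasoned that charge separation in the gas phase would govern both the barrier and the look of the transition state. It expected C1-Br9 to be strongly stretched at the saddle point, since the developing ion pair should gain its attraction only at a long separation. It expected N5-C1 there to be fairly short, though clearly longer than the final bond. For the barrier, the forecaster reasoned that the carbons flanking the nitrogen would push the energy up. It thought the nearby ring oxygen would make the nitrogen a weaker nucleophile. The forecaster judged bromide a good leaving group, and it expected the hydroxymethyl groups to stabilise the departing bromide through weak contacts. The forecaster concluded that these effects would partly offset each other.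

Now to the calculation. The origin of geometries and energies is the neural network potential OrbMol v2. For this step, energies are gas-phase electronic energy, counted from the path's first minimum.

On the height of the step, the calculation finds a barrier that comes to 30.1 kcal/mol. The blind forecast of 25.0 kcal/mol for the barrier proved 5.1 kcal/mol too low. Next to it stands a reaction energy that comes to 4.2 kcal/mol between the two end minima, the products staying together as an ion pair. The path was followed from a single starting conformer.

Then the two changing bonds. Wiberg bond orders were computed with GFN2-xTB. Here the calculation gives a bond order of 0.58 for C1-Br9 in the transition state and a bond order of 0.30 for N5-C1.

Take the carbon-bromine bond. The optimised structures have a C1-Br9 length of 1.96 Å at the path's reactant end and C1-Br9 at 2.45 Å at the saddle. The guess of 2.60 Å for C1-Br9 ended up 0.15 Å too long.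

Last comes the new bond. The computed geometries give an N5-C1 length of 1.51 Å at the path's product end, beside N5-C1 at 2.03 Å in the transition structure. The guess of 2.05 Å for N5-C1 was 0.02 Å too long. The potential stands in for ωB97M-V in def2-TZVPD. The uphill reaction energy belongs to the gas phase. A polar solvent stabilises the ammonium and bromide ions, and there such a ring closure runs downhill.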